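Take the bonds that have to be made in `COC(=O)[C:4](C)=[N+:8]=[N-:1].CC(C)[C:2]#[C:7]C>>COC(=O)[C@@:4]1(C)[N:8]=[N:1][C:7](C)=[C:2]1C(C)C`: C4-C2 and N1-C7 form. As drawn, nothing breaks outright. C4-N8 drops to a single bond, and C2-C7 is a triple bond in `CC#CC(C)C` and a double bond in the ring of `COC(=O)[C@@:4]1(C)[N:8]=[N:1][C:7](C)=[C:2]1C(C)C`. N8-N1 is drawn double on both sides.

The step drawn here, read from left to right, is a 1,3-dipolar cycloaddition of a diazo compound to an alkyne.

Now read the partners one at a time. In `COC(=O)[C:4](C)=[N+:8]=[N-:1]`, C4 carries a methyl group and the ester group and is double-bonded to N8, which bears the formal positive charge, while N1 at the end of the chain bears the formal negative charge. In `C[C:7]#[C:2]C(C)C`, C2 carries the isopropyl group and C7 a methyl group.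

Walk round the ring with your finger: C4, N8, N1, C7, C2, and back to C4. That drawn ring has five members. Both nitrogens carry no formal charge there, and C4 has four different neighbours: the methyl group, the ester group, N8 and C2. The ester group is carried along unchanged as drawn.

You now know which atoms must meet. What is open is how the energy runs along the path and where its summit lies.

The level is B3LYP-D3(BJ)/def2-SVP in the gas phase, the energies are given in electronic energy and a barrier is counted from the complex of the two partners, unless something else is named. Bond orders are Wiberg bond orders in the IAO basis. Put your eye on C4 with C2 and on N1 with C7, and you find that at 1% of the stretch of the path in which the bonds change, the electronic energy at B3LYP-D3(BJ)/def2-SVP in the gas phase is 16.0 kcal/mol above the complex of the two partners, with C4-C2 at 2.63 Å (bond order 0.05), N1-C7 at 2.54 Å (0.06).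

Where does the transition state lie? 34% of the stretch of the path in which the bonds change lies before the transition state.

How high is it? The calculation gives a barrier that comes to 24.3 kcal/mol above the complex of the two partners, in electronic energy at B3LYP-D3(BJ)/def2-SVP in the gas phase. Right beside it stands a barrier that comes to 26.1 kcal/mol above the complex of the two partners, in electronic energy at ωB97M-V/def2-TZVP//B3LYP-D3(BJ)/def2-SVP in the gas phase.

How far have the bond changes come there? Judged by how far the bond changes have come at the transition state, 28% on average (under 40% early, over 60% late), the transition state is early; the per cent of the stretch says where it lies on the way, which is another measure. Along the path the bonds change in one stage.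

Come back to C4-C2 and N1-C7 once more: at 75% of the stretch of the path in which the bonds change, the electronic energy at B3LYP-D3(BJ)/def2-SVP in the gas phase is 1.6 kcal/mol below the complex of the two partners, with C4-C2 at 1.83 Å (bond order 0.79), N1-C7 at 1.75 Å (0.81). The path goes on beyond the point at 75% of that stretch: the energy there is still 34.2 kcal/mol above the minimum at the product end of the path. The step as drawn has a reaction energy that comes to -35.8 kcal/mol between the minima at the two ends of the path, in electronic energy at B3LYP-D3(BJ)/def2-SVP in the gas phase.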